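Which bonds have to be made and broken in `COC(=O)[C:8](C#N)=[N+:4]=[N-:1].N#C[CH:7]=[CH2:9]>>COC(=O)[C@:8]1(C#N)[N:4]=[N:1][C@H:7](C#N)[CH2:9]1`? C8-C9 forms and N1-C7 forms. Nothing is cut outright: C8-N4 drops to a single bond, and C9-C7 drops to a single bond. N4-N1 is drawn as a double bond on both sides of the arrow.

Now take the partners one at a time. What does the diazo compound `COC(=O)[C:8](C#N)=[N+:4]=[N-:1]` bring? Its carbon C8 carries no hydrogen. It holds a methyl ester group and a cyano group, and it is double-bonded to N4, which bears the formal positive charge. N1, at the end of the chain, bears the formal negative charge. You can count the chain C8, N4, N1 as three atoms long. And the other partner, `[CH2:9]=[CH:7]C#N`? It offers two atoms joined by a double bond: C7, which carries the cyano group and one hydrogen, and C9, a methylene end.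

How do the ends meet? Follow the labels. C8 meets the methylene end C9, and the terminal nitrogen N1 meets C7, the carbon with the cyano group. Three atoms and two atoms close a ring, and the product `COC(=O)[C@@:8]1(C#N)[CH2:9][C@@H:7](C#N)[N:1]=[N:4]1` is that ring as drawn: five members, in the order C8, N4, N1, C7, C9. Both formal charges are gone. C8 keeps its ester and cyano groups and now has single bonds to N4 and C9. C7 keeps its cyano group and its hydrogen and has single bonds to N1 and C9. You will see that C9 stands between the two substituted carbons, and the drawing fixes the configuration at C8 and at C7.

Both new bonds belong to the same step. In its transition state the ester carbonyl group is s-trans to the reacting C8-N4 double bond, and there the reacting atoms form a ring of five atoms. How high is the barrier of this step?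

No structure was relaxed in a solvent: each number there rests on single points at the gas-phase geometries and is set against the gas phase; energies are electronic, at B3LYP-D3(BJ)/def2-SVP, the barrier counted from the complex of the two partners; 0.5 kcal/mol or less counts as about the same. For these two partners the calculation arrives at a barrier of 24.0 kcal/mol in the gas phase. With the conductor-like model, acetonitrile lowers the barrier by 1.3 kcal/mol; toluene lowers it by 0.7 kcal/mol. With SMD, acetonitrile lowers the barrier by 2.1 kcal/mol; toluene lowers it by 0.7 kcal/mol. The two continuum models part most for acetonitrile: SMD gives a barrier 0.8 kcal/mol lower than the conductor-like model. The charges are IAO charges. The labelled atoms are the diazo carbon C8, its two nitrogens N4 and N1, and the two alkene carbons C7 and C9; at them C8-C9 forms, N1-C7 forms, C8-N4 drops to a single bond and C9-C7 drops to a single bond. Signs aside, the labelled atoms bear 0.21 e less charge at the transition state than at the reactant end of the path. In every 100 steps computed alike whose labelled atoms bear over 0.10 e less charge, signs aside, at the transition state, acetonitrile in the conductor-like model lowers the barrier in 31, raises it in 33 and leaves it about the same in 36: this step belongs to the 31 with the lower barrier; in SMD acetonitrile lowers this step's barrier.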